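In `[CH:13]1=[CH:3][C:8](c2ccccn2)=[CH:2][CH2:4][CH2:7]1` a six-membered carbon ring bears a pyridine ring on C8, attached through the pyridine carbon next to nitrogen. C8 carries a double bond to C2 and a single bond to C3, and C3 carries a double bond to C13, giving a conjugated diene over C2, C8, C3 and C13. The two remaining ring atoms, C4 and C7, are methylene carbons bonded to each other; C4 is attached to C2, and C7 is attached to C13. H4 stands on C4 and H7 on C7, each beside a second hydrogen on the same carbon. In `[CH:10]#[C:11]Cl` a triple bond joins C10, which bears a hydrogen, to C11, which bears the chlorine. The reaction as drawn is `c1ccc([C:8]2=[CH:2][CH2:4][CH2:7][CH:13]=[CH:3]2)nc1.Cl[C:11]#[CH:10]>>c1ccc(-[c:8]2[cH:3][cH:13][cH:7][cH:4][cH:2]2)nc1.Cl[CH:11]=[CH2:10]`. The step drawn here, read from left to right, is a transfer of two hydrogens from a cyclohexadiene to an alkyne, drawn as one step. Two bonds break, H4-C4 and C7-H7, and two form, H4-C10 and H7-C11: H4 passes to the alkyne carbon that bears hydrogen, H7 to the one that bears chlorine. C10-C11 changes from triple to double as drawn. C4-C7, C4-C2, C7-C13 and C3-C8 gain double-bond character, and C13-C3 and C8-C2, double as drawn in the diene, become bonds of a new benzene ring. In the alkene, C11 now bears chlorine and the former H7, and C10 bears the former H4 and its original hydrogen. Geometries from B3LYP-D3(BJ)/def2-SVP; on them electronic energies in the gas phase, barriers from the separated molecules. 21.7 kcal/mol at B3LYP-D3(BJ)/def2-SVP, 32.9 kcal/mol at ωB97M-V/def2-TZVP: this step's barrier moves by +11.2 kcal/mol between the two. The moves of 46 steps computed alike in its class have the median +11.0 kcal/mol; eight of ten moves range from +10.8 kcal/mol to +11.4 kcal/mol: this step lies inside that span. Take what B3LYP-D3(BJ)/def2-SVP gives for the barrier of a next step computed alike, add the class's median, and the result estimates the ωB97M-V/def2-TZVP barrier within an allowance of 0.4 kcal/mol: no fewer than eight of ten counted steps lay within the allowance. With no median added, this step's two barriers, 21.7 kcal/mol and 32.9 kcal/mol, are 11.2 kcal/mol apart; the median puts the sum at 32.7 kcal/mol, a distance of 0.2 kcal/mol: within the allowance. None of the 46 steps counted is this step.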